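`C[C:7](=[CH2:1])[C:3](F)=[CH2:2].Fc1cc(F)cc([CH:9]=[O:4])c1`

Notes to self on what "the barrier" means for this one.

Structures first. The diene carries a methyl group on C7 and a fluorine on C3, and its two methylene ends are C1 and C2. The aldehyde carbon C9 bears a phenyl ring with two fluorines and is double-bonded to O4. So C2 stands next to the fluorine-bearing carbon, and C1 stands next to the methyl-bearing one. The reaction as drawn: `C[C:7](=[CH2:1])[C:3](F)=[CH2:2].Fc1cc(F)cc([CH:9]=[O:4])c1>>C[C:7]1=[C:3](F)[CH2:2][C@@H:9](c2cc(F)cc(F)c2)[O:4][CH2:1]1`. As drawn, from left to right, this step is a hetero-Diels-Alder reaction of a diene with a heterodienophile. Two bonds form, C2-C9 and C1-O4. C3-C7 rises to a double bond, while C2-C3, C7-C1 and C9-O4 each drop to a single bond. At the transition state the reacting atoms form a ring of six atoms, and the shape is exo.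

How high is this saddle point? Which number do I mean when I write "the barrier"? How far does that number move with the kind of energy, the level of theory and the medium?

The convention comes before any number: energies are given in electronic energy at ωB97M-V/def2-TZVP//B3LYP-D3(BJ)/def2-SVP in the gas phase and a barrier is counted from the separated molecules, unless something else is named. My reference point is a barrier of 25.2 kcal/mol in electronic energy above the separated molecules at ωB97M-V/def2-TZVP//B3LYP-D3(BJ)/def2-SVP in the gas phase.

Now the kind of energy, one rung at a time. The next rung holds a barrier of 26.5 kcal/mol in electronic energy with zero-point energy above the separated molecules at ωB97M-V/def2-TZVP//B3LYP-D3(BJ)/def2-SVP in the gas phase. Enthalpy comes after that, with a barrier of 26.0 kcal/mol in enthalpy above the separated molecules at ωB97M-V/def2-TZVP//B3LYP-D3(BJ)/def2-SVP in the gas phase. For the geometry's own level I note this: at B3LYP-D3(BJ)/def2-SVP in the gas phase, enthalpy in place of electronic energy moves the barrier, counted from the separated molecules, by 0.8 kcal/mol: the two values count as about the same. The free-energy rung starts with a barrier of 39.2 kcal/mol in free energy (harmonic, 1 atm) above the separated molecules at ωB97M-V/def2-TZVP//B3LYP-D3(BJ)/def2-SVP in the gas phase. The same saddle point at the geometry's own level: at B3LYP-D3(BJ)/def2-SVP in the gas phase, free energy (harmonic, 1 atm) in place of electronic energy raises the barrier, counted from the separated molecules, by 14.0 kcal/mol. Grimme's treatment of the low modes gives a barrier of 40.4 kcal/mol in free energy (low modes after Grimme, 1 atm) above the separated molecules at ωB97M-V/def2-TZVP//B3LYP-D3(BJ)/def2-SVP in the gas phase. A standard state is the fixed reference concentration of each dissolved species to which a free energy refers. On that reference the calculation has a barrier of 37.3 kcal/mol in free energy (harmonic, 1 M) above the separated molecules at ωB97M-V/def2-TZVP//B3LYP-D3(BJ)/def2-SVP in the gas phase. The low-mode variant comes to a barrier of 38.6 kcal/mol in free energy (low modes after Grimme, 1 M) above the separated molecules at ωB97M-V/def2-TZVP//B3LYP-D3(BJ)/def2-SVP in the gas phase.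

Next, same geometries, other levels: with the saddle point and the minima on both sides kept as optimised at B3LYP-D3(BJ)/def2-SVP, the barrier in electronic energy above the separated molecules in the gas phase comes to 20.0 kcal/mol at B3LYP-D3(BJ)/def2-SVP, 24.9 kcal/mol at ωB97X-D/6-311+G(d,p), 23.1 kcal/mol at ωB97X-D/def2-SVP and 25.2 kcal/mol at ωB97M-V/def2-TZVP. Taking the shifts one by one, set against B3LYP-D3(BJ)/def2-SVP, ωB97X-D/def2-SVP//B3LYP-D3(BJ)/def2-SVP raises the barrier, counted from the separated molecules, by 3.1 kcal/mol; both barriers are in electronic energy in the gas phase. And then, with the other basis, set against B3LYP-D3(BJ)/def2-SVP, ωB97X-D/6-311+G(d,p)//B3LYP-D3(BJ)/def2-SVP raises the barrier, counted from the separated molecules, by 4.9 kcal/mol; both barriers are in electronic energy in the gas phase.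

Last comes the medium, with two continuum models for each of two solvents. Starting with the first solvent, going from the gas phase to a conductor-like polarizable continuum model of acetonitrile at B3LYP-D3(BJ)/def2-SVP, in electronic energy, moves the barrier, counted from the separated molecules, by 0.9 kcal/mol: the two values count as about the same, and going from the gas phase to the SMD (solvation model based on density) continuum model of acetonitrile at B3LYP-D3(BJ)/def2-SVP, in electronic energy, moves the barrier, counted from the separated molecules, by 0.4 kcal/mol: the two values count as about the same. For the second solvent, going from the gas phase to a conductor-like polarizable continuum model of toluene at B3LYP-D3(BJ)/def2-SVP, in electronic energy, moves the barrier, counted from the separated molecules, by 0.5 kcal/mol: the two values count as about the same, and going from the gas phase to the SMD (solvation model based on density) continuum model of toluene at B3LYP-D3(BJ)/def2-SVP, in electronic energy, moves the barrier, counted from the separated molecules, by 0.4 kcal/mol: the two values count as about the same.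

Where does the step lead, then? It ends at `CC1=C(F)C[C@@H](c2cc(F)cc(F)c2)OC1`. The path shows a reaction energy of -23.2 kcal/mol in electronic energy between the minima at the two ends of the path at ωB97M-V/def2-TZVP//B3LYP-D3(BJ)/def2-SVP in the gas phase. It also shows a reaction energy of -20.1 kcal/mol in electronic energy between the minima at the two ends of the path at B3LYP-D3(BJ)/def2-SVP in the gas phase.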